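`CC(C)(C)[n:2]1[n:1][cH:3][n:4][n:8]1`

Both reactants are drawn as a five-membered ring of N2, N1, C3, N4 and N8, with one carbon and four nitrogens: `CC(C)(C)[n:2]1[n:1][cH:3][n:4][n:8]1` carries a tert-butyl group and `c1cncc(-[n:2]2[n:1][cH:3][n:4][n:8]2)c1` a 3-pyridyl ring. The group on N2 is the one change between the two reactions. The tert-butyl group is attached through a saturated carbon, the 3-pyridyl group through a ring carbon. For the tert-butyl member the step is `CC(C)(C)[n:2]1[n:1][cH:3][n:4][n:8]1>>CC(C)(C)[N-:2][N+:1]#[CH:3].[N:4]#[N:8]`. C3-N4 and N2-N8 break in the same step, N4 and N8 leave as dinitrogen, and N1 stays bonded to N2 and C3. The varied group thus sits directly on N2, an atom that loses a bond, and N2 bears a negative formal charge in the product as drawn.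

The forecaster reasoned that negative charge would build on N2 while N2-N8 stretched. It reasoned that a 3-pyridyl ring would take up that charge into its π system through conjugation with N2. The forecaster argued that a tert-butyl group could do none of this. The forecaster thought that the departure of N8 would relieve a small ground-state penalty in the tert-butyl member, and that this would narrow the difference without reversing it. The forecaster expected the 3-pyridyl member to fragment with the lower barrier by a moderate margin.

The level is ωB97M-V/def2-TZVP//B3LYP-D3(BJ)/def2-SVP in the gas phase and the energies are given in electronic energy, unless something else is named; a barrier is counted from the reactant at its lowest located minimum. On the order of the two barriers, the blind forecast that the 3-pyridyl member would have the lower barrier holds: the barrier in electronic energy above the reactant at its lowest located minimum at ωB97M-V/def2-TZVP//B3LYP-D3(BJ)/def2-SVP in the gas phase for the 3-pyridyl member, 47.1 kcal/mol, is lower than that for the tert-butyl member, 52.2 kcal/mol. From one member to the other, the barrier in electronic energy above the reactant at its lowest located minimum at ωB97M-V/def2-TZVP//B3LYP-D3(BJ)/def2-SVP in the gas phase of the tert-butyl member lies 5.1 kcal/mol above that of the 3-pyridyl member. The size of that gap: the blind forecast of 3.0 kcal/mol for the gap by which the 3-pyridyl member would lie below the other, both barriers taken in electronic energy above the reactant at its lowest located minimum at ωB97M-V/def2-TZVP//B3LYP-D3(BJ)/def2-SVP in the gas phase, came out 2.1 kcal/mol too small.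

The transition states come next. N2-N8 is the bond at the atom that carries the group, and C3-N4 is the second bond that breaks. The bond orders are of Wiberg's kind, in the IAO basis, at B3LYP-D3(BJ)/def2-SVP. How far has each bond come in the two members? The two members are about the same in the mean share of their change in bond order that the two breaking bonds have made, the share of its change in bond order that C3-N4 has made, the share of its change in bond order that N2-N8 has made and the synchronicity, all at the transition state. The transition state is late in both members.

Each step ends in dinitrogen, `N#N`, and an open chain of C3, N1 and N2 that still bears the group on N2: `C#[N+][N-]C(C)(C)C` and `C#[N+][N-]c1cccnc1`. For the step as a whole, the reaction energy in electronic energy between the separate, relaxed molecules of the two sides at ωB97M-V/def2-TZVP//B3LYP-D3(BJ)/def2-SVP in the gas phase for the 3-pyridyl member, 21.1 kcal/mol, is lower than that for the tert-butyl member, 26.4 kcal/mol. A final pair of barriers comes from the method of the geometry optimisations. The barrier in electronic energy above the reactant at its lowest located minimum at B3LYP-D3(BJ)/def2-SVP in the gas phase for the tert-butyl member, 45.5 kcal/mol, is higher than that for the 3-pyridyl member, 39.2 kcal/mol.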